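`[NH:9]=[CH2:4].C=N[CH:3]=O`

Student: If I see only the two reactants and the product, how high would I put the barrier for this addition, and what does the transition state look like?

Tutor: Let me begin with somebody who tried just that, with the structures alone. The forecaster thought of a four-centre addition of a formyl carbon-hydrogen bond to the double bond of the small imine. The forecaster reasoned that N9 would act as the nucleophile toward C3, and that C3 should be made less receptive by the neighbouring imino nitrogen. It reasoned that H3 would have to arrive on a carbon with hydride character, and that C4 should be a poor place to receive it. A four-membered ring of reacting atoms was expected to give poor orbital overlap. The forecaster concluded that the barrier should be high even if the addition as a whole should release energy. For the geometry, the forecaster expected the attack of N9 on C3 to be the more advanced event, with that bond still stretched. It pictured H3 roughly between C3 and C4, and it thought that the new bond to C4 would be the longer of the two. The forecaster judged that making and breaking should both stand near the middle, and it guessed a central transition state.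

Now the structures themselves. The reactants are `[NH:9]=[CH2:4]` and `C=N[CH:3]=O`, and the product is the single molecule `C=N[C:3](=O)[NH:9][CH3:4]`. N9-C3 forms, C4-H3 forms, and C3-H3 breaks. C4-N9, drawn double in the imine, drops to a single bond. The atoms H3, C3, N9 and C4 make a ring of four at the saddle point.

The geometry comes next. The calculation gives 1.58 Å for C4-H3 and 1.72 Å for N9-C3 and 1.28 Å for C3-H3 at the transition state. To say how far each bond has changed we need a convention: charges are IAO charges and bond orders are Wiberg bond orders in the IAO basis, at B3LYP-D3(BJ)/def2-SVP on the data set's geometries. With that in hand, the calculation finds an N9-C3 bond order of 0.59 at the transition state and a C4-H3 bond order of 0.27. The bond that breaks shows a C3-H3 bond order of 0.55, and the imine bond shows a C4-N9 bond order of 1.29. On how far the two new bonds have come: N9-C3 stands at 49% of its change in bond order, and C4-H3 stands at 28% of its change in bond order. For the bond to the formyl hydrogen, C3-H3 stands at 38% of its change in bond order. Averaged, the three forming and breaking bonds have made 38% of their change in bond order on average. The charges in the ring are also worth a look: the calculation gives C3 with a charge of 0.41 e and N9 with a charge of -0.43 e. The hydrogen itself appears as H3 with a charge of 0.07 e, and its new partner as C4 with a charge of -0.03 e.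

Only now the energies, and a word on how they are counted: barriers are counted from the separate reactants, each as the data set optimised it on its own; unless something else is named they are given in electronic energy, in the gas phase, at B3LYP-D3/TZVP. The energies are the RGD1 data set's own, at B3LYP-D3/TZVP; the set assigned the saddle point to this reaction with a trained classifier and reports no path followed from it at a DFT level; bond orders and charges are ours, at B3LYP-D3(BJ)/def2-SVP on the data set's geometries. The calculation gives a barrier of 57.5 kcal/mol in electronic energy at B3LYP-D3/TZVP in the gas phase (above the separate reactants, each as the data set optimised it on its own). For the balance between the two sides it gives a reaction energy of -41.0 kcal/mol in electronic energy at B3LYP-D3/TZVP in the gas phase (between the molecules of the two sides, each as the data set optimised it on its own). For the way back it gives a 98.5 kcal/mol reverse barrier in electronic energy at B3LYP-D3/TZVP in the gas phase (above the product as the data set optimised it on its own).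

That leaves the guesses, one at a time. On the height: the blind forecast of 37.0 kcal/mol for the barrier in electronic energy at B3LYP-D3/TZVP in the gas phase (above the separate reactants, each as the data set optimised it on its own) came out 20.5 kcal/mol too low. On the new bond to nitrogen: the blind forecast of 1.75 Å for N9-C3 at the transition state came out 0.03 Å too long, which counts as a hit. On the new bond to hydrogen: the forecast of 1.45 Å for C4-H3 came out 0.13 Å too short, which counts as a hit. On where the saddle point stands: the blind forecast that the transition state would be central does not hold: the transition state is early.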